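A: Start with the methyl member as drawn: `CC[S@@+:8]([CH-:5]C)[CH2:9][CH3:2]>>CC[S:8][CH2:5]C.[CH2:9]=[CH2:2]`. C5 carries the negative formal charge and stands directly on S8, which carries the positive one. C5 also bears the methyl group. S8 holds two ethyl groups, and the labelled one runs from S8 through C9 to C2, with H2 on C2.

B: And the partner?

A: `CC[S+:8]([CH-:5]C#N)[CH2:9][CH3:2]` has the same sulfur and the same two ethyl groups, with a cyano group on C5 in place of the methyl group. The one change sits directly on C5, an atom that gains a bond.

B: Which bonds change in the drawing?

A: H2-C5 forms, H2-C2 breaks and C9-S8 breaks. C2-C9 rises to a double bond. Ethylene departs, and a neutral sulfide remains, with the former H2 on C5.

B: What would one expect from the structures alone, given the group on C5?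

A: The forecaster reasoned that C5 would act as the base and pull H2 across. It argued that the cyano group would spread the negative charge onto the nitrile and tame the reactant. It reasoned that the proton transfer would destroy that spreading of charge. With a methyl group, the charge should stay concentrated on C5 and the carbanion should be a strong base. The forecaster expected the methyl member to have the lower barrier, and it guessed a definite size for the gap.

B: Unless something else is named, barriers are counted from the reactant at its lowest located minimum and given in electronic energy, in the gas phase, at ωB97M-V/def2-TZVP//B3LYP-D3(BJ)/def2-SVP. On the direction, the blind forecast that the methyl member would have the lower barrier holds: the barrier in electronic energy above the reactant at its lowest located minimum at ωB97M-V/def2-TZVP//B3LYP-D3(BJ)/def2-SVP in the gas phase for the cyano member, 29.6 kcal/mol, is higher than that for the methyl member, 19.0 kcal/mol. The blind forecast of 10.0 kcal/mol for the gap by which the methyl member would lie below the other, both barriers taken in electronic energy above the reactant at its lowest located minimum at ωB97M-V/def2-TZVP//B3LYP-D3(BJ)/def2-SVP in the gas phase, came out 0.6 kcal/mol too small, which counts as a hit.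

A: How far apart do the two members stand?

B: The barrier in electronic energy above the reactant at its lowest located minimum at ωB97M-V/def2-TZVP//B3LYP-D3(BJ)/def2-SVP in the gas phase of the methyl member lies 10.6 kcal/mol below that of the cyano member.

A: The group stands on C5. The bond to ask about next is H2-C5. Bond orders are Wiberg bond orders in the IAO basis, at B3LYP-D3(BJ)/def2-SVP.

B: How far has it come at each transition state?

A: The share of its change in bond order that H2-C5 has made at the transition state of the methyl member, 29%, is smaller than that at the transition state of the cyano member, 36%.

B: And the bond from H2 to C2?

A: The share of its change in bond order that H2-C2 has made at the transition state of the cyano member, 38%, is larger than that at the transition state of the methyl member, 31%. Within each member, at the transition state of the methyl member, H2-C2 and H2-C5 are about equally far along, and H2-C2 and H2-C5 are about equally far along at the transition state of the cyano member.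

B: That leaves the bond to sulfur, C9-S8.

A: The two members are about the same in the share of its change in bond order that C9-S8 has made and the synchronicity, all at the transition state. C9-S8 is further along than H2-C5 at the transition state of the methyl member, and at the transition state of the methyl member, H2-C2 is less advanced than C9-S8. Turning to the cyano member, C9-S8 is further along than H2-C5 at the transition state of the cyano member, and at the transition state of the cyano member, C9-S8 is further along than H2-C2.

B: And over the three forming and breaking bonds at once?

A: The mean share of their change in bond order that the three forming and breaking bonds have made at the transition state of the cyano member, 43%, is larger than that at the transition state of the methyl member, 37%.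

B: Where does each step end?

A: Both end at ethylene and a sulfide. The reaction energy in electronic energy between the separate, relaxed molecules of the two sides at ωB97M-V/def2-TZVP//B3LYP-D3(BJ)/def2-SVP in the gas phase for the methyl member, -28.4 kcal/mol, is lower than that for the cyano member, -7.8 kcal/mol.

B: One last look: what does the level used for the geometries give for the two barriers?

A: The barrier in electronic energy above the reactant at its lowest located minimum at B3LYP-D3(BJ)/def2-SVP in the gas phase for the methyl member, 10.3 kcal/mol, is lower than that for the cyano member, 19.4 kcal/mol.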